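`FC(F)(F)c1ccc(/[CH:3]=[CH:5]/[CH2:8][SiH3:1])cc1>>FC(F)(F)c1ccc([C@@H:3]([CH:5]=[CH2:8])[SiH3:1])cc1`

`c1ccc(C/[CH:3]=[CH:5]/[CH2:8][SiH3:1])cc1>>c1ccc(C[C@@H:3]([SiH3:1])[CH:5]=[CH2:8])cc1`

Taken from left to right as drawn, the one reaction is a 1,3-silyl shift of an allylsilane and so is the other.

Both reactions carry the same reacting atoms: a silyl group with Si1 at its centre and a three-carbon chain C3, C5, C8. On each left-hand side stands an allylsilane, with Si1 bonded to the methylene carbon C8 and a double bond between C3 and C5. On each right-hand side stands its isomer, with Si1 bonded to C3, which is now a stereocentre, and a terminal vinyl group made of C5 and C8. Si1-C3 is the bond that the right-hand side has and the left-hand side lacks; Si1-C8 is gone. C8-C5 is a double bond on the right-hand side, and C5-C3 a single bond. The one group that is changed is the substituent on C3. In the 4-(trifluoromethyl)phenyl member, it is a benzene ring bonded to C3 through a ring carbon, with the trifluoromethyl group on the opposite ring position. In the benzyl member, it is a methylene carbon bonded to C3 and bearing a phenyl ring, with that one carbon between the ring and C3. On the left-hand side, this group sits on the alkene carbon two bonds from C8; on the right-hand side, it sits on the carbon that holds Si1.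

Neither the kind of energy nor the medium changes: each number is an electronic reaction energy in the gas phase; lower means more negative or less positive, and a lower member is named only where the two differ by more than 1.0 kcal/mol; one definition serves both members: right-hand side less left-hand side, taken between the reactant and the product, each at its lowest located minimum; structures are not part of the comparison: reactants and products are those optimised at B3LYP-D3(BJ)/def2-SVP for both levels.

At B3LYP-D3(BJ)/def2-SVP the reaction energy of the 4-(trifluoromethyl)phenyl member is 6.5 kcal/mol and that of the benzyl member 3.2 kcal/mol, so that the benzyl member lies 3.3 kcal/mol lower.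

The 4-(trifluoromethyl)phenyl member's reaction energy at B3LYP-D3(BJ)/def2-TZVP amounts to 5.8 kcal/mol, the benzyl member's to 3.3 kcal/mol; the two differ by 2.5 kcal/mol, with the benzyl member the lower.

The difference, the benzyl member's reaction energy less the 4-(trifluoromethyl)phenyl member's, is itself a reaction energy: that of a formal exchange, the benzyl member's reaction run forwards and the 4-(trifluoromethyl)phenyl member's run backwards.

As the level changes, the 4-(trifluoromethyl)phenyl member's reaction energy shifts by -0.7 kcal/mol, the benzyl member's by +0.1 kcal/mol; the difference reads -3.3 kcal/mol at B3LYP-D3(BJ)/def2-SVP and -2.5 kcal/mol at B3LYP-D3(BJ)/def2-TZVP and so changes by 0.8 kcal/mol.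

Within the class (245 counted pairs from 186 reactions), one reaction energy shifts by 0.5 kcal/mol and a pair's difference by 0.4 kcal/mol (median sizes); in eight pairs out of ten the difference changes by 0.8 kcal/mol at most; ranking is possible at B3LYP-D3(BJ)/def2-SVP for 137 pairs: at B3LYP-D3(BJ)/def2-TZVP the ranking comes out the same in 110, opposite in none, too close to call in 27; this pair is part of that count.

For a pair of the class that was not counted, take the difference at B3LYP-D3(BJ)/def2-TZVP to be its value at B3LYP-D3(BJ)/def2-SVP: within 0.8 kcal/mol of that value eight times out of ten; in 110 of the 137 ranked pairs the lower member stays the same; one reaction energy alone shifts by 0.5 kcal/mol in the median, more than the 0.4 kcal/mol of a difference but short of double; what is measured is the change of level, not the error of either level.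

This pair's own difference changes by 0.8 kcal/mol between the two settings, within the rule's 0.8 kcal/mol; and the benzyl member keeps the lower reaction energy from B3LYP-D3(BJ)/def2-SVP to B3LYP-D3(BJ)/def2-TZVP.

How often such an estimate holds was counted on some computed cases of the class; for further cases it may hold less often.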